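`Fc1c(F)c(F)c([C:7]([CH:9]=[C:2]=[O:10])=[O:4])c(F)c1F.C[C:5]#[CH:6]>>C[c:5]1[o:4][c:7](-c2c(F)c(F)c(F)c(F)c2F)[cH:9][c:2](=[O:10])[cH:6]1`

`Fc1c(F)c(F)c([C:7]([CH:9]=[C:2]=[O:10])=[O:4])c(F)c1F.CO[C:5]#[CH:6]>>CO[c:5]1[o:4][c:7](-c2c(F)c(F)c(F)c(F)c2F)[cH:9][c:2](=[O:10])[cH:6]1`

As drawn, from left to right, either reaction is a [4+2] cycloaddition of an alpha-oxoketene with an alkyne to a 4H-pyran-4-one.

Same in both members: the ketene partner `[O:10]=[C:2]=[CH:9][C:7](=[O:4])c1c(F)c(F)c(F)c(F)c1F`. C7 is its ketone carbon, double-bonded to O4 and carrying the pentafluorophenyl ring. C7 is joined to C9, which bears one hydrogen. C9 is double-bonded to C2, and C2 is double-bonded to O10, the ketene end. The stretch that reacts is O4, C7, C9, C2.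

The other partner is a terminal alkyne in both members, with the triple bond C5-C6. C6 bears a hydrogen; C5 bears the group that varies.

Two bonds form, the same two in both members: O4-C5 and C2-C6. As drawn, no bond breaks outright. O4-C7 drops to a single bond, C9-C2 drops to a single bond, C7-C9 rises to a double bond, and C5-C6 drops to a double bond.

The one change: the methyl member has a methyl group on C5, so its alkyne is propyne; the methoxy member has a methoxy group there, attached through its oxygen, so its alkyne is methoxyacetylene. The group therefore sits directly on an atom that gains a bond, the alkyne carbon that takes O4.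

Products: `C[c:5]1[cH:6][c:2](=[O:10])[cH:9][c:7](-c2c(F)c(F)c(F)c(F)c2F)[o:4]1` for the methyl member, `CO[c:5]1[cH:6][c:2](=[O:10])[cH:9][c:7](-c2c(F)c(F)c(F)c(F)c2F)[o:4]1` for the methoxy member. Each has a six-membered ring with one ring oxygen. In that ring O4 sits between C5 and C7, C5 carries the varied group, C7 carries the pentafluorophenyl ring, and C2 carries O10 as the carbonyl oxygen.

Two barriers that lie 1.0 kcal/mol or less apart count as too close to call; one set of geometries, from B3LYP-D3(BJ)/def2-SVP, serves both levels; the zero of both barriers is the separated molecules; the numbers compared are electronic energies in the gas phase.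

For the methyl member the barrier at M06-2X/def2-TZVP is 18.9 kcal/mol, for the methoxy member it is 8.1 kcal/mol: the two lie 10.8 kcal/mol apart, and the methoxy member has the lower barrier.

At ωB97M-V/def2-TZVP, the methyl member has a barrier of 18.2 kcal/mol and the methoxy member one of 7.7 kcal/mol; between the two lies a gap of 10.5 kcal/mol, the methoxy member being the lower.

Between M06-2X/def2-TZVP and ωB97M-V/def2-TZVP the two barriers move by -0.7 kcal/mol (the methyl member) and -0.4 kcal/mol (the methoxy member); the methoxy member's barrier less the methyl member's makes a gap of -10.8 kcal/mol before the change and of -10.5 kcal/mol after, a move of 0.3 kcal/mol.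

Taking the counted pairs of the class together, 333 pairs of 229 reactions, by size, the median move is 0.9 kcal/mol for a barrier and 0.3 kcal/mol for a gap, and eight gaps of ten move by 0.5 kcal/mol or less; counted over the 231 pairs whose gap is called at M06-2X/def2-TZVP: the same order at ωB97M-V/def2-TZVP in 212, the other order in none, too close to call in 19; this pair is one of those counted.

Should a further pair of this class come up, take the gap at M06-2X/def2-TZVP as the estimate of the gap at ωB97M-V/def2-TZVP, usually to within 0.5 kcal/mol; the barriers themselves move at least twice as far: 0.9 kcal/mol in the median against 0.3 kcal/mol; these numbers leave aside how near either level comes to the truth.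

The gap of this pair moves by 0.3 kcal/mol, which lies within the 0.5 kcal/mol of eight in ten; the pair's order holds: the methoxy member has the lower barrier at M06-2X/def2-TZVP and at ωB97M-V/def2-TZVP.

How often such an estimate holds was counted on some computed cases of the class; for further cases it may hold less often.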